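`C[N+:3]([CH-:8][C:6](C1CC1)=[CH2:9])=[CH2:5]`

Which bonds have to be made and broken among the labelled atoms N3, C5, C6, C8 and C9 in `C[N+:3]([CH-:8][C:6](C1CC1)=[CH2:9])=[CH2:5]>>C[N:3]1[CH:8]=[C:6](C2CC2)[CH2:9][CH2:5]1`? The step drawn here, read from left to right, is a 1,5-electrocyclisation of a C-vinyl azomethine ylide.

Start with the molecule on the left. N3 carries a methyl group and a formal positive charge, and it has two further carbon neighbours. One is C5, a methylene end joined to N3 by a double bond. The other is C8, a carbon with one hydrogen and a formal negative charge, joined to N3 by a single bond. What is attached to C8 on its other side? C6, by a single bond. C6 bears a cyclopropyl group and is joined by a double bond to C9, another methylene end. You can read the reacting chain as C5, N3, C8, C6, C9, with a methylene carbon at each end. The two formal charges stand on the neighbouring atoms N3 and C8, and the molecule as a whole is neutral.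

Now the changes. C5-C9 forms, and this is the one new bond: it joins the two methylene ends. No bond breaks as drawn. N3-C5 drops to a single bond, C6-C9 drops to a single bond, and C8-C6 rises to a double bond.

What do you have on the right? A neutral five-membered ring, closed by C5-C9, with N3 free of formal charge and still bearing its methyl group, C8 still bearing its hydrogen, and C6 still bearing its cyclopropyl group.

On geometries from B3LYP-D3(BJ)/def2-SVP throughout: electronic energies in the gas phase, with barriers from the reactant at its lowest located minimum. At M06-2X/def2-TZVP this step's barrier is 10.8 kcal/mol, at ωB97M-V/def2-TZVP 9.3 kcal/mol: a move by -1.5 kcal/mol. In its class, 93 steps computed alike, the same change comes to -1.6 kcal/mol in the median and to between -2.4 kcal/mol and -1.4 kcal/mol in eight of ten: this step lies inside that span. The barrier at M06-2X/def2-TZVP with the class's median added came within 0.8 kcal/mol of the barrier at ωB97M-V/def2-TZVP in eight of ten or more of these steps: allow for as much on a next step of the class. For this step too the sum came within the allowance: 9.2 kcal/mol, 0.1 kcal/mol from its barrier at ωB97M-V/def2-TZVP; with nothing added the two barriers lie 1.5 kcal/mol apart; this step is itself among the 93 steps counted.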